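Bonds to make and break, by label, in `C[C:9](C)(O)[C:3](=O)[OH:1]>>C[CH:9](C)O.O=[C:3]=[O:1]`: C9-H1 forms, O1-H1 and C9-C3 break. What changes in this step is this: a carbon-hydrogen bond forms, a carbon-carbon bond breaks, a hydrogen-oxygen bond breaks and a carbon-oxygen single bond becomes a double bond; the class of this step holds steps that start from one molecule, taken from two public data sets and computed anew, that share one pattern of such changes with it. In the steps of one class the same bonds change and the same ones share an atom; the members have at most 10 non-hydrogen atoms.

Note to self on the drawing. The reactant `C[C:9](C)(O)[C:3](=O)[OH:1]` is one molecule, a carboxylic acid with a hydroxyl group on the carbon next to the carboxyl group. That carbon is C9; it also carries two methyl groups, and its fourth bond is C9-C3. C3 is the carboxyl carbon, with a double bond to an unlabelled oxygen and a single bond to O1. O1 carries H1. Three bonds separate H1 from C9 as drawn: O1-H1, C3-O1 and C9-C3. At the saddle point the reacting atoms C9, C3, O1 and H1 make up a ring of four atoms. C3-O1 rises to a double bond. Two molecules come out of the step. The first is `C[CH:9](C)O`, isopropyl alcohol, where the former H1 sits on C9 in the place that C3 held. The second is `O=[C:3]=[O:1]`, carbon dioxide, where C3 has two double bonds to oxygen and O1 is bonded to C3 alone.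

The two barriers are taken from the minimum at the reactant end of the path; one level serves throughout, B3LYP-D3(BJ)/def2-SVP in the gas phase, for geometries and harmonic frequencies too; in this class one molecule passes through the saddle point. Vibrations keep half a quantum each even at absolute zero: the zero-point energy; its change on the way to the saddle point goes into the barrier. The electronic barrier of this step, 71.2 kcal/mol, becomes 66.8 kcal/mol with zero-point energy: the correction amounts to -4.4 kcal/mol. 191 of this class's steps give a median correction of -4.9 kcal/mol; their middle four fifths span -5.7 kcal/mol to -3.9 kcal/mol; the step told here lies inside that range. A margin of 1.0 kcal/mol around the electronic barrier less 4.9 kcal/mol took in at least four in five of these steps: keep it for a further step. Here: 66.3 kcal/mol with the median correction, 66.8 kcal/mol by the calculation: 0.5 kcal/mol apart, inside the margin.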